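`C/C(C1OCCO1)=[C:6]1/[CH2:2][C:3](=O)[O:8]1`

C2-C3 and O8-C6 are the two bonds that have to break in `C/C(C1OCCO1)=[C:6]1/[CH2:2][C:3](=O)[O:8]1>>CC(C1OCCO1)=[C:6]=[CH2:2].O=[C:3]=[O:8]`, and no bond has to form between atoms that start apart.

As drawn, from left to right, this step is a loss of carbon dioxide from a 4-alkylidene beta-lactone to an allene.

What does the reactant hold at the reacting atoms? Its four-membered ring runs through C6, C2, C3 and O8. C2 is a methylene, C3 is a carbonyl carbon, and O8 is the ring oxygen that links C3 to C6. C6 carries a double bond out of the ring to a carbon bearing a methyl group and a five-membered ring with two oxygens, attached through the carbon between those oxygens.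

What is new on the product side? The four-membered ring is gone, and two molecules stand in its place. C3 and O8 leave in carbon dioxide, `O=[C:3]=[O:8]`, where C3-O8 rises to a double bond and C3 bears two doubly bonded oxygens. In the allene `[CH2:2]=[C:6]=C(C)C1OCCO1`, C2-C6 rises to a double bond, and C6 now bears two double bonds and no oxygen.

Gas phase, electronic energies, barriers from the reactant at its lowest located minimum; the geometries come from B3LYP-D3(BJ)/def2-SVP. This step's barrier reads 51.4 kcal/mol at M06-2X/def2-TZVP and 50.4 kcal/mol at ωB97M-V/def2-TZVP, a move by -1.0 kcal/mol. The median move among 62 steps of its class computed alike is -1.1 kcal/mol; eight of ten moves range from -1.4 kcal/mol to -0.8 kcal/mol: this step lies inside that span. The class's median added to the barrier at M06-2X/def2-TZVP estimates the barrier at ωB97M-V/def2-TZVP for a next step computed alike, 0.3 kcal/mol being the allowance: the sum lay that near in eight of ten or more of the steps counted. This step itself: 51.4 kcal/mol at M06-2X/def2-TZVP against 50.4 kcal/mol at ωB97M-V/def2-TZVP, 1.0 kcal/mol apart; with the median added 50.3 kcal/mol, 0.1 kcal/mol apart: within the allowance. This step is itself among the 62 steps counted.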